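In `C1CC1[N+:7](=[CH2:3])[O-:4].c1coc([C:8]#[CH:5])n1>>c1coc([C:8]2=[CH:5][O:4][N:7](C3CC3)[CH2:3]2)n1`, the nitrogen N7 bears a cyclopropyl group and is bonded to the methylene carbon C3 and the oxygen O4, while in the partner C8 carries the oxazole ring and C5 carries a hydrogen. The new bonds C3-C8 and O4-C5 close a five-membered ring made of C3, N7, O4, C5 and C8, and C3-N7 drops to a single bond. As drawn, from left to right, this step is a 1,3-dipolar cycloaddition of a nitrone to an alkyne.

The forecaster reasoned that the oxazole ring should lower the empty orbital of the alkyne and activate it somewhat toward the nitrone oxygen. It thought alkynes sluggish partners by nature because their frontier orbitals would lie low and be tightly held, a partly mistaken premise, since the filled ones lie low but the empty ones lie high. The forecaster judged the cyclopropyl group a spectator. The forecaster expected a barrier of the height typical of nitrone additions to alkynes. For the energy of the whole step, the forecaster reasoned that one pi bond of the alkyne and the carbon-nitrogen double bond of the nitrone would be traded for two new sigma bonds. It expected the double bond kept in the ring to cost some of that gain.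

As a convention for the numbers, unless something else is named, barriers are counted from the separated molecules and given in electronic energy, in the gas phase, at ωB97M-V/def2-TZVP//B3LYP-D3(BJ)/def2-SVP. The calculation places the saddle point at a 10.4 kcal/mol barrier above the separated molecules, in electronic energy at ωB97M-V/def2-TZVP//B3LYP-D3(BJ)/def2-SVP in the gas phase. The blind forecast of 15.0 kcal/mol for the barrier in electronic energy above the separated molecules at ωB97M-V/def2-TZVP//B3LYP-D3(BJ)/def2-SVP in the gas phase came out 4.6 kcal/mol too high.

The first correction gives an 11.6 kcal/mol barrier above the separated molecules, in electronic energy with zero-point energy at ωB97M-V/def2-TZVP//B3LYP-D3(BJ)/def2-SVP in the gas phase. The thermal ladder continues with an 11.3 kcal/mol barrier above the separated molecules, in enthalpy at ωB97M-V/def2-TZVP//B3LYP-D3(BJ)/def2-SVP in the gas phase. Its next rung is a 23.7 kcal/mol barrier above the separated molecules, in free energy (harmonic, 1 atm) at ωB97M-V/def2-TZVP//B3LYP-D3(BJ)/def2-SVP in the gas phase. A different handling of the soft vibrations gives a 24.8 kcal/mol barrier above the separated molecules, in free energy (low modes after Grimme, 1 atm) at ωB97M-V/def2-TZVP//B3LYP-D3(BJ)/def2-SVP in the gas phase. The standard state of a free energy for dissolved molecules is unit molar concentration, in place of unit pressure of an ideal gas. On that footing the computed value is a 21.8 kcal/mol barrier above the separated molecules, in free energy (harmonic, 1 M) at ωB97M-V/def2-TZVP//B3LYP-D3(BJ)/def2-SVP in the gas phase. Its partner value is a 22.9 kcal/mol barrier above the separated molecules, in free energy (low modes after Grimme, 1 M) at ωB97M-V/def2-TZVP//B3LYP-D3(BJ)/def2-SVP in the gas phase.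

The method can change while the geometry stays. Level after level on the same structures (the saddle point and the minima on both sides, from B3LYP-D3(BJ)/def2-SVP), the barrier in electronic energy above the separated molecules in the gas phase reads 6.5 kcal/mol at B3LYP-D3(BJ)/def2-SVP, 10.3 kcal/mol at B3LYP-D3(BJ)/def2-TZVP, 10.1 kcal/mol at M06-2X/6-311+G(d,p), 8.3 kcal/mol at PBE0-D3(BJ)/def2-TZVP and 10.4 kcal/mol at ωB97M-V/def2-TZVP. Within one functional, set against B3LYP-D3(BJ)/def2-SVP, B3LYP-D3(BJ)/def2-TZVP//B3LYP-D3(BJ)/def2-SVP raises the barrier, counted from the separated molecules, by 3.8 kcal/mol; both barriers are in electronic energy in the gas phase. Among the other methods, set against B3LYP-D3(BJ)/def2-SVP, M06-2X/6-311+G(d,p)//B3LYP-D3(BJ)/def2-SVP raises the barrier, counted from the separated molecules, by 3.6 kcal/mol; both barriers are in electronic energy in the gas phase. The remaining comparison is this one: set against B3LYP-D3(BJ)/def2-SVP, PBE0-D3(BJ)/def2-TZVP//B3LYP-D3(BJ)/def2-SVP raises the barrier, counted from the separated molecules, by 1.8 kcal/mol; both barriers are in electronic energy in the gas phase.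

Solvent comes last, and the barrier, counted from the separated molecules, rises by 3.7 kcal/mol on the way from the gas phase into a conductor-like polarizable continuum model of acetonitrile, at B3LYP-D3(BJ)/def2-SVP, in electronic energy. Alongside it, the barrier, counted from the separated molecules, rises by 2.6 kcal/mol on the way from the gas phase into the SMD (solvation model based on density) continuum model of acetonitrile, at B3LYP-D3(BJ)/def2-SVP, in electronic energy. For the other medium, the barrier, counted from the separated molecules, rises by 1.9 kcal/mol on the way from the gas phase into a conductor-like polarizable continuum model of toluene, at B3LYP-D3(BJ)/def2-SVP, in electronic energy. With the second model there, the barrier, counted from the separated molecules, rises by 1.3 kcal/mol on the way from the gas phase into the SMD (solvation model based on density) continuum model of toluene, at B3LYP-D3(BJ)/def2-SVP, in electronic energy.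

The path ends with a reaction energy that comes to -50.5 kcal/mol between the minima at the two ends of the path, in electronic energy at ωB97M-V/def2-TZVP//B3LYP-D3(BJ)/def2-SVP in the gas phase. The step has a reaction energy that comes to -57.5 kcal/mol between the separate, relaxed molecules of the two sides, in electronic energy at ωB97M-V/def2-TZVP//B3LYP-D3(BJ)/def2-SVP in the gas phase. The geometry's own method shows a reaction energy that comes to -48.6 kcal/mol between the minima at the two ends of the path, in electronic energy at B3LYP-D3(BJ)/def2-SVP in the gas phase. The blind forecast of -42.0 kcal/mol for the reaction energy in electronic energy between the separate, relaxed molecules of the two sides at ωB97M-V/def2-TZVP//B3LYP-D3(BJ)/def2-SVP in the gas phase came out 15.5 kcal/mol too high.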